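`C=C[C:8]#[N+:1][O-:4].CC[C:3](C)=[S:6]`

Let us start with the ring on the board: five atoms, C8, N1 and O4 from one partner, C3 and S6 from the other. Here is the step as drawn: `C=C[C:8]#[N+:1][O-:4].CC[C:3](C)=[S:6]>>C=C[C:8]1=[N:1][O:4][C@:3](C)(CC)[S:6]1`. As drawn, from left to right, this step is a 1,3-dipolar cycloaddition of a nitrile oxide to a thiocarbonyl group. On the left, C8 carries the vinyl group and is triple-bonded to N1, N1 holds the formal plus charge, and O4 holds the formal minus charge. The other partner has a methyl and an ethyl group on C3, which is double-bonded to S6. C8-S6 and O4-C3 are the two bonds that form. S6-C3 drops to a single bond, and C8-N1 is drawn double on the right.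

How high is the climb to the saddle point where this ring closes? Which kind of energy do we quote, and from which zero do we count? We need a convention before we write anything down: the level is ωB97M-V/def2-TZVP//B3LYP-D3(BJ)/def2-SVP in the gas phase and the energies are given in electronic energy, unless something else is named; a barrier is counted from the separated molecules. Our reference number is a barrier in electronic energy above the separated molecules at ωB97M-V/def2-TZVP//B3LYP-D3(BJ)/def2-SVP in the gas phase that comes to 3.2 kcal/mol.

Now we walk along the kinds of energy, one at a time. The next entry is a barrier in electronic energy with zero-point energy above the separated molecules at ωB97M-V/def2-TZVP//B3LYP-D3(BJ)/def2-SVP in the gas phase that comes to 3.8 kcal/mol. The enthalpy of activation is the enthalpy difference between the saddle point and the starting point: electronic energy plus the zero-point, thermal and pressure-volume terms. For this step we write a barrier in enthalpy above the separated molecules at ωB97M-V/def2-TZVP//B3LYP-D3(BJ)/def2-SVP in the gas phase that comes to 3.5 kcal/mol. Free energy comes next, with a barrier in free energy (harmonic, 1 atm) above the separated molecules at ωB97M-V/def2-TZVP//B3LYP-D3(BJ)/def2-SVP in the gas phase that comes to 16.2 kcal/mol. Let us note the shift as well: going from electronic energy to free energy (harmonic, 1 atm) at B3LYP-D3(BJ)/def2-SVP in the gas phase raises the barrier, counted from the separated molecules, by 13.0 kcal/mol. Turning to the low modes, we have a barrier in free energy (low modes after Grimme, 1 atm) above the separated molecules at ωB97M-V/def2-TZVP//B3LYP-D3(BJ)/def2-SVP in the gas phase that comes to 16.8 kcal/mol. The standard state is the last thing we vary, and the calculation gives a barrier in free energy (harmonic, 1 M) above the separated molecules at ωB97M-V/def2-TZVP//B3LYP-D3(BJ)/def2-SVP in the gas phase that comes to 14.3 kcal/mol. Both changes in one number give a barrier in free energy (low modes after Grimme, 1 M) above the separated molecules at ωB97M-V/def2-TZVP//B3LYP-D3(BJ)/def2-SVP in the gas phase that comes to 14.9 kcal/mol.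

Up to here, every barrier on the board counts from the separated molecules. The two partners also form a complex, and that gives us a second place to start the count. From there we find a barrier in electronic energy above the complex of the two partners at ωB97M-V/def2-TZVP//B3LYP-D3(BJ)/def2-SVP in the gas phase that comes to 9.6 kcal/mol. The same start in free energy carries a barrier in free energy (harmonic, 1 atm) above the complex of the two partners at ωB97M-V/def2-TZVP//B3LYP-D3(BJ)/def2-SVP in the gas phase that comes to 11.9 kcal/mol. How far apart do the two zeros lie? Counted from the complex of the two partners the barrier in electronic energy at B3LYP-D3(BJ)/def2-SVP in the gas phase is 8.9 kcal/mol higher than counted from the separated molecules. Keep basis-set superposition in mind: with a double-zeta basis, partners that sit close use each other's basis functions, so the complex and the saddle point both come out a few kcal/mol too low relative to the separated molecules.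

Where does the step lead? We write down a reaction energy of -33.2 kcal/mol in electronic energy between the minima at the two ends of the path at B3LYP-D3(BJ)/def2-SVP in the gas phase. The path ends with a reaction energy of -42.9 kcal/mol in electronic energy between the minima at the two ends of the path at ωB97M-V/def2-TZVP//B3LYP-D3(BJ)/def2-SVP in the gas phase.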